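What the forecaster could see was the two drawn molecules, the list of bonds that change, and the level and medium of the calculation to come; what it could not see was any number from that calculation. To name the molecules: partner A is `N[CH:3]=O`, which bears C3 and H3, and partner B is `C/[CH:4]=[CH:5]\N`, which bears C4 and C5. As drawn, the product `C[CH:4]([CH2:5]N)[C:3](N)=O` requires that C4-C3 forms, that C5-H3 forms and that C3-H3 breaks, while C5-C4 drops to a single bond. The reacting atoms C3, H3, C5 and C4 close a ring of four atoms at the transition state.

The forecaster reasoned that an uncatalysed addition through so small a ring should be intrinsically costly, because the forming and breaking bonds could not be well aligned and the hydrogen would have to move sideways between two carbons. It thought that the amino group on C5 would polarise the double bond, that C4 would be the nucleophilic carbon, and that C5 could carry positive charge. The forecaster pictured C3 as the electrophilic end of its molecule and expected H3 to leave it like a hydride. It reasoned that the nitrogen on C3 would dampen that electrophilicity, so the barrier should not collapse. The forecaster concluded that the polarisation should nonetheless bring the barrier well below that of an unsubstituted pair. For the geometry, it expected C4-C3 to be only partly made at the saddle point and expected H3 to lie roughly midway between its old and its new carbon. The forecaster judged that the saddle point should be central, because a favourable reaction energy would keep it from being late and the constrained geometry would keep it from being early.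

The calculated geometry comes before the energy. The optimised saddle point has C5-H3 measuring 1.85 Å at the transition state, set against C5-H3 measuring 1.11 Å at the product end of the path. On this carbon-hydrogen distance, the blind forecast of 1.55 Å for C5-H3 at the transition state came out 0.30 Å too short. The carbon-carbon contact is found as C4-C3 measuring 1.63 Å, against C4-C3 measuring 1.53 Å at the product end of the path. The blind forecast of 2.15 Å for C4-C3 at the transition state came out 0.52 Å too long. The bond being given up appears as C3-H3 measuring 1.27 Å, beside C3-H3 measuring 1.12 Å at the reactant end of the path.

How far each bond has come is a matter of bond orders, and by bond order is meant the Wiberg bond order in the IAO basis, by charge the IAO charge, at B3LYP-D3(BJ)/def2-SVP. By that count C4-C3 stands at 85% of its change in bond order at the transition state, while C5-H3 stands at 19% of its change in bond order. For the third bond, C3-H3 stands at 28% of its change in bond order. Over the set, on average the three forming and breaking bonds stand at 44% of their change in bond order. As to where the saddle point lies on the path, the blind forecast that the transition state would be central holds: the saddle point is central.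

The height remains, with one convention stated beforehand: unless something else is named, an energy here is an electronic energy at ωB97M-V/def2-TZVP on geometries from B3LYP-D3(BJ)/def2-SVP in the gas phase, and a barrier is counted from the separated molecules. At the level of the geometry, the 40.0 kcal/mol of electronic energy to distort partner A, the 27.9 kcal/mol of electronic energy to distort partner B and the electronic interaction energy of -6.9 kcal/mol between them add up to the barrier of 61.0 kcal/mol in electronic energy above the separated molecules at B3LYP-D3(BJ)/def2-SVP in the gas phase. The refined single-point energy yields a 61.9 kcal/mol barrier in electronic energy above the separated molecules at ωB97M-V/def2-TZVP//B3LYP-D3(BJ)/def2-SVP in the gas phase. Against that figure, the blind forecast of 40.0 kcal/mol for the barrier in electronic energy above the separated molecules at ωB97M-V/def2-TZVP//B3LYP-D3(BJ)/def2-SVP in the gas phase came out 21.9 kcal/mol too low.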